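What can a sceptic read off the structures before anything is computed? `Cl[c:1]1nc[cH:5][n:7][n:6]1.COC(C[C:3]#[CH:9])OC>>COC(C[c:3]1[cH:5]cn[c:1](Cl)[cH:9]1)OC.[N:7]#[N:6]`. The molecule `Cl[c:1]1nc[cH:5][n:7][n:6]1` is a six-membered ring with three nitrogen atoms. In that ring, C1 carries the chlorine and is bonded to N6, C5 carries a hydrogen and is bonded to N7, and N6 and N7 are neighbours. In `[CH:9]#[C:3]CC(OC)OC`, C3 carries a methylene group, which is bonded to a carbon with two methoxy groups. C9, the other end of the triple bond, carries a hydrogen. The drawing demands these changes: C1-C9 and C5-C3 form, and C1-N6 and N7-C5 break. The product `COC(C[c:3]1[cH:5]cn[c:1](Cl)[cH:9]1)OC` is a six-membered ring with one nitrogen atom. C1, C9, C3 and C5 all stand in that ring, and N6 and N7 leave as `N#N`.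

As drawn, from left to right, this step is a Diels-Alder reaction of a triazine or pyridazine with an alkyne in which dinitrogen leaves in the same kinetic step. From the saddle point the path followed at this level leads down to the aromatic ring and dinitrogen and passes the bicyclic adduct's geometry without stopping at a minimum.

How high is the barrier to this step? And before any figure can be trusted, what has to be known about it: which kind of energy, counted from which zero? The convention comes first: unless something else is named, an energy here is an electronic energy at ωB97M-V/def2-TZVP on geometries from B3LYP-D3(BJ)/def2-SVP in the gas phase and a barrier is counted from the separated molecules. For the saddle point, the calculation finds a barrier of 22.3 kcal/mol above the separated molecules, in electronic energy at ωB97M-V/def2-TZVP//B3LYP-D3(BJ)/def2-SVP in the gas phase.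

What does that figure leave out? Vibrations are the next thing to ask about, and with them the step has a barrier of 23.3 kcal/mol above the separated molecules, in electronic energy with zero-point energy at ωB97M-V/def2-TZVP//B3LYP-D3(BJ)/def2-SVP in the gas phase. Going from electronic energy to electronic energy with zero-point energy at B3LYP-D3(BJ)/def2-SVP in the gas phase moves the barrier, counted from the separated molecules, by 1.0 kcal/mol: the two values count as about the same. Does heat content change the picture? The computed value is a barrier of 22.7 kcal/mol above the separated molecules, in enthalpy at ωB97M-V/def2-TZVP//B3LYP-D3(BJ)/def2-SVP in the gas phase.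

The quantity that enters a rate expression is the difference between the saddle point and the starting molecules at a stated temperature and standard state, with all thermal terms included. What does this step have on that scale? Its value is a barrier of 36.8 kcal/mol above the separated molecules, in free energy (harmonic, 1 atm) at ωB97M-V/def2-TZVP//B3LYP-D3(BJ)/def2-SVP in the gas phase. Going from electronic energy to free energy (harmonic, 1 atm) at B3LYP-D3(BJ)/def2-SVP in the gas phase raises the barrier, counted from the separated molecules, by 14.5 kcal/mol.

Two choices remain open, and a careful reader asks about each. How are the low vibrational modes handled? One treatment yields a barrier of 37.6 kcal/mol above the separated molecules, in free energy (low modes after Grimme, 1 atm) at ωB97M-V/def2-TZVP//B3LYP-D3(BJ)/def2-SVP in the gas phase. Which standard state applies? The alternative yields a barrier of 34.9 kcal/mol above the separated molecules, in free energy (harmonic, 1 M) at ωB97M-V/def2-TZVP//B3LYP-D3(BJ)/def2-SVP in the gas phase. With both choices made, the step has a barrier of 35.7 kcal/mol above the separated molecules, in free energy (low modes after Grimme, 1 M) at ωB97M-V/def2-TZVP//B3LYP-D3(BJ)/def2-SVP in the gas phase.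

And where does the path end? The step has a reaction energy that comes to -101.8 kcal/mol between the minima at the two ends of the path, in electronic energy at ωB97M-V/def2-TZVP//B3LYP-D3(BJ)/def2-SVP in the gas phase. The geometry's own method gives a reaction energy that comes to -98.6 kcal/mol between the minima at the two ends of the path, in electronic energy at B3LYP-D3(BJ)/def2-SVP in the gas phase.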